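Student: Which bonds change when this sulfur compound comes apart, and how high is the barrier?

Tutor: Let us take it slowly and begin at the reactant end of the path, with the reaction as drawn: `C[S@@:2](=[O:1])[C@@:8](C)(CCc1ccco1)[CH3:6]>>C[S:2][OH:1].C[C:8](CCc1ccco1)=[CH2:6]`. Read the left side. S2 carries O1, a methyl group and C8. C8 in turn carries two methyl groups, one of which is C6 with its hydrogen H6, and a chain of two methylene groups. That chain ends in a five-membered ring with one oxygen in it. The ring and the chain stay as they are on the right side.

As drawn, from left to right, this step is a sulfoxide syn elimination.

Now compare the right side. H6 has moved from C6 to O1, and S2 has parted from C8. So the H6-O1 bond forms, the H6-C6 bond breaks, the C8-S2 bond breaks, S2-O1 drops to a single bond, and C6-C8 rises to a double bond. The two fragments are `C[S:2][OH:1]`, where S2 holds O1 and O1 holds the former H6, and `[CH2:6]=[C:8](C)CCc1ccco1`, where C6 and C8 share the double bond.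

That settles your first question from the drawing alone. The second takes the calculation. The setting, unless another is named: electronic energy, B3LYP-D3(BJ)/def2-SVP, the gas phase, with a barrier measured from the minimum at the reactant end of the path. The bond orders are of Wiberg's kind, in the IAO basis.

Keep your eye on H6 and its distance to O1, and on the C8-S2 bond. The point at 2% of the stretch of the path in which the bonds change has an electronic energy at B3LYP-D3(BJ)/def2-SVP in the gas phase of 5.6 kcal/mol above the minimum at the reactant end of the path, with 2.02 Å for H6-O1 (bond order 0.05), 1.11 Å for H6-C6 (0.90), 2.01 Å for C8-S2 (0.74).

Where does the transition state lie? 59% of the stretch of the path in which the bonds change lies before the transition state. And how far have the forming and breaking bonds come by that point? At the transition state the three forming and breaking bonds stand, on average, at 51% of their change in bond order; under 40% counts as early and over 60% as late, so it is central; the per cent of the stretch measures something else, the place on the way. Of the two bonds at H6, which has come further at the transition state? H6-C6 and H6-O1 are about equally far along at the transition state.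

You asked about the height of that saddle point. The calculation gives a 20.8 kcal/mol barrier at B3LYP-D3(BJ)/def2-SVP in the gas phase, in electronic energy, above the minimum at the reactant end of the path. Right beside it stands a 33.5 kcal/mol barrier at ωB97M-V/def2-TZVP//B3LYP-D3(BJ)/def2-SVP in the gas phase, in electronic energy, above the minimum at the reactant end of the path.

Do H6-C6 and H6-O1 change together, or one after the other? Along the path H6-C6 and H6-O1 change together. The path runs in one stage.

Look once more at the distance from H6 to O1, and at C8-S2. The point at 98% of the stretch of the path in which the bonds change has an electronic energy at B3LYP-D3(BJ)/def2-SVP in the gas phase of 7.0 kcal/mol above the minimum at the reactant end of the path, with 0.99 Å for H6-O1 (bond order 0.78), 1.88 Å for H6-C6 (0.08), 2.87 Å for C8-S2 (0.06). From the point at 98% of that stretch the energy has 5.1 kcal/mol yet to fall to the minimum at the product end of the path. The step as a whole carries a 1.9 kcal/mol reaction energy at B3LYP-D3(BJ)/def2-SVP in the gas phase, in electronic energy, between the minima at the two ends of the path. A basis as small as def2-SVP describes oxidised sulfur poorly. On the same geometries the more reliable ωB97M-V/def2-TZVP gives this step a reaction energy of +10.3 kcal/mol.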